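The same two molecules start all four paths: the diene `C/[CH:2]=[CH:3]/[CH:7]=[CH2:9]` and the nitroso compound `C[N:4]=[O:1]`. The diene carries a methyl group on C2 and ends in the methylene carbon C9; in its partner, N4 is doubly bonded to O1 and carries a methyl group. What differs is which end of the diene takes which atom, and each of the two pairings goes by two names, endo and exo.

In the meta pairing, C9-N4 and C2-O1 form: `C/[CH:2]=[CH:3]/[CH:7]=[CH2:9].C[N:4]=[O:1]>>C[C@H:2]1[CH:3]=[CH:7][CH2:9][N:4](C)[O:1]1`. The exo meta path and the endo meta path share this reaction and the product `C[C@H:2]1[CH:3]=[CH:7][CH2:9][N:4](C)[O:1]1`. In the ortho pairing, C2-N4 and C9-O1 form, and a six-membered ring closes again with N4 and O1 in swapped places: `C/[CH:2]=[CH:3]/[CH:7]=[CH2:9].C[N:4]=[O:1]>>C[C@H:2]1[CH:3]=[CH:7][CH2:9][O:1][N:4]1C`. The endo ortho path draws its product as `C[C@H:2]1[CH:3]=[CH:7][CH2:9][O:1][N:4]1C`, the exo ortho path as `C[C@@H:2]1[CH:3]=[CH:7][CH2:9][O:1][N:4]1C`. These are mirror images, and the hand drawn is arbitrary: each path gives both enantiomers. On every path C3-C7 rises to a double bond, and C2-C3, C7-C9 and N4-O1 each drop to a single bond.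

What do the four transition states look like, and what barrier does each path have? At each of them the reacting atoms form a ring of six atoms. For the new bonds, bond orders are Wiberg bond orders in the IAO basis, at B3LYP-D3(BJ)/def2-SVP.

How far have the two new bonds come on the exo meta path? The optimised structure has C9-N4 at 1.97 Å and C2-O1 at 2.21 Å at the transition state of the exo meta path. C9-N4 has made 47% of its change in bond order, and C2-O1 has made 30% of its change in bond order.

What of the endo ortho path, with the crossed pairing? Its saddle point has C2-N4 at 1.93 Å and C9-O1 at 2.58 Å at the transition state of the endo ortho path. C2-N4 has made 44% of its change in bond order, and C9-O1 has made 15% of its change in bond order.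

The exo ortho path keeps that pairing under the other name. Here the calculation finds C2-N4 at 1.95 Å and C9-O1 at 2.22 Å at the transition state of the exo ortho path. C2-N4 has made 48% of its change in bond order, and C9-O1 has made 31% of its change in bond order.

The endo meta path returns to the meta pairing. Its computed saddle point shows C9-N4 at 1.94 Å and C2-O1 at 2.54 Å at the transition state of the endo meta path. C9-N4 has made 44% of its change in bond order, and C2-O1 has made 15% of its change in bond order.

What barrier goes with each of these structures? The level is ωB97M-V/def2-TZVP//B3LYP-D3(BJ)/def2-SVP in the gas phase and the energies are given in electronic energy, unless something else is named; a barrier is counted from the separated molecules. In rising order of the barrier in electronic energy above the separated molecules at ωB97M-V/def2-TZVP//B3LYP-D3(BJ)/def2-SVP in the gas phase: the endo ortho path, 12.4 kcal/mol, and the endo meta path, 13.0 kcal/mol, about the same; the exo meta path, 20.3 kcal/mol, and the exo ortho path, 21.1 kcal/mol, about the same. The four paths span a range of 8.7 kcal/mol between the lowest and the highest value of the barrier in electronic energy above the separated molecules at ωB97M-V/def2-TZVP//B3LYP-D3(BJ)/def2-SVP in the gas phase in the series.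

How do the two endo paths stand to each other? The barrier in electronic energy above the separated molecules at ωB97M-V/def2-TZVP//B3LYP-D3(BJ)/def2-SVP in the gas phase of the endo ortho path and that of the endo meta path lie 0.6 kcal/mol apart, which counts as about the same, and the endo ortho path and the endo meta path lie too close to name a winner.

And the endo ortho path beside the two exo paths? The barrier in electronic energy above the separated molecules at ωB97M-V/def2-TZVP//B3LYP-D3(BJ)/def2-SVP in the gas phase of the exo meta path lies 7.9 kcal/mol above that of the endo ortho path. Within the ortho pairing, the barrier in electronic energy above the separated molecules at ωB97M-V/def2-TZVP//B3LYP-D3(BJ)/def2-SVP in the gas phase of the endo ortho path lies 8.7 kcal/mol below that of the exo ortho path.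

Now the reaction energies. In rising order of the reaction energy in electronic energy between the separate, relaxed molecules of the two sides at ωB97M-V/def2-TZVP//B3LYP-D3(BJ)/def2-SVP in the gas phase: the endo meta path, -36.4 kcal/mol, and the exo meta path, -36.4 kcal/mol, about the same; the endo ortho path, -31.9 kcal/mol, and the exo ortho path, -31.9 kcal/mol, about the same.

Where on the way to the product do the saddle points stand? The transition state is early in all four paths.

Which new bond has come further at the two endo transition states and at the exo ortho one? C2-N4 is further along than C9-O1 at the transition state of the endo ortho path, and at the transition state of the endo meta path, C9-N4 is further along than C2-O1. Under the exo name of the ortho pairing, at the transition state of the exo ortho path, C9-O1 is less advanced than C2-N4.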